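`O=[N+]([O-])/[CH:7]=[CH:2]/[CH:5]=[CH2:4].NC(=O)[CH:6]=[CH2:3]`

Two new carbon-carbon bonds have to be made here: C4-C3 forms, and C7-C6 forms. Nothing is broken outright. The diene is `O=[N+]([O-])/[CH:7]=[CH:2]/[CH:5]=[CH2:4]`, a butadiene that carries a nitro group on C7, with C4 as its free methylene end. Its partner is acrylamide, `NC(=O)[CH:6]=[CH2:3]`, where C6 bears the amide group and C3 is the methylene end. As the ring closes, C4-C5 drops to a single bond, C2-C7 drops to a single bond, and C3-C6 drops to a single bond, while C5-C2 rises to a double bond. The product `NC(=O)[C@@H:6]1[C@@H:7]([N+](=O)[O-])[CH:2]=[CH:5][CH2:4][CH2:3]1` is a cyclohexene with the nitro group and the amide group on neighbouring carbons, C7 and C6.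

At the saddle point the reacting atoms form a ring of six, the diene is s-cis, and the approach is exo. All structures on this path, the saddle point and the minima on both sides, were optimised at B3LYP-D3(BJ)/def2-SVP in the gas phase. The other levels are single points on those structures.

What a chemist wants to read next is the height of the barrier. How much does that number depend on the level named beside it? A word on conventions is needed beforehand: energies are given in electronic energy at B3LYP-D3(BJ)/def2-SVP in the gas phase, unless something else is named, and a barrier is counted from the separated molecules.

For the geometry's own level, the calculation finds a barrier in electronic energy above the separated molecules at B3LYP-D3(BJ)/def2-SVP in the gas phase that comes to 6.7 kcal/mol. The cyclohexene lies at a reaction energy in electronic energy between the separate, relaxed molecules of the two sides at B3LYP-D3(BJ)/def2-SVP in the gas phase that comes to -48.3 kcal/mol.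

Next comes a change of level with a basis set of like kind. The single points yield a barrier in electronic energy above the separated molecules at M06-2X/6-31G(d)//B3LYP-D3(BJ)/def2-SVP in the gas phase that comes to 9.1 kcal/mol. Set against the starting value, going from B3LYP-D3(BJ)/def2-SVP to M06-2X/6-31G(d)//B3LYP-D3(BJ)/def2-SVP, in electronic energy in the gas phase, raises the barrier, counted from the separated molecules, by 2.4 kcal/mol. For the product side this level has a reaction energy in electronic energy between the separate, relaxed molecules of the two sides at M06-2X/6-31G(d)//B3LYP-D3(BJ)/def2-SVP in the gas phase that comes to -54.3 kcal/mol.

What does the third level make of the same saddle point? Here the result is a barrier in electronic energy above the separated molecules at M06-2X/def2-TZVP//B3LYP-D3(BJ)/def2-SVP in the gas phase that comes to 13.7 kcal/mol. The ring closure comes with a reaction energy in electronic energy between the separate, relaxed molecules of the two sides at M06-2X/def2-TZVP//B3LYP-D3(BJ)/def2-SVP in the gas phase that comes to -47.5 kcal/mol. As for the distance from the geometry's own level, going from B3LYP-D3(BJ)/def2-SVP to M06-2X/def2-TZVP//B3LYP-D3(BJ)/def2-SVP, in electronic energy in the gas phase, raises the barrier, counted from the separated molecules, by 7.0 kcal/mol.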